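Take the reaction as drawn, `O=C1CC[N+:3](=[CH2:6])[N-:7]1.C[C:1](CC(F)(F)F)=[O:2]>>C[C@@:1]1(CC(F)(F)F)[N:7]2C(=O)CC[N:3]2[CH2:6][O:2]1`. What sits on the reacting atoms? On the left, C6 is a methylene end, double-bonded to the positive N3, and N3 is bonded to the negative N7, so the three atoms stand in a row. N7 sits next to a carbonyl group, and N3 and N7 belong to the ring that holds this group. In the other reactant, C1 is a carbonyl carbon with O2 on it, and it carries a methyl group and a methylene group that bears a trifluoromethyl group. Which bonds must change? C6-O2 forms and N7-C1 forms, and a new ring closes through C1, N7, N3, C6 and O2. C6-N3 drops to a single bond, and so does O2-C1.

As drawn, from left to right, this step is a 1,3-dipolar cycloaddition of an azomethine imine to a carbonyl group.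

You cannot read a barrier off these drawings, so here are the open questions. How high is the saddle point at the level of its own geometry? And what do other levels give for that same saddle point? The saddle point and the minima on both sides were optimised at B3LYP-D3(BJ)/def2-SVP, and every other level is a single point on those geometries.

Energies are given in electronic energy at B3LYP-D3(BJ)/def2-SVP in the gas phase and a barrier is counted from the separated molecules, unless something else is named. For this step the calculation finds a barrier of 0.5 kcal/mol in electronic energy above the separated molecules at B3LYP-D3(BJ)/def2-SVP in the gas phase. And if you start from the complex? Then the path has a barrier of 17.2 kcal/mol in electronic energy above the complex of the two partners at B3LYP-D3(BJ)/def2-SVP in the gas phase. Counted from the complex of the two partners the barrier in electronic energy at B3LYP-D3(BJ)/def2-SVP in the gas phase is 16.7 kcal/mol higher than counted from the separated molecules. Keep basis-set superposition in mind: with a double-zeta basis, partners that sit close use each other's basis functions, so the complex and the saddle point both come out a few kcal/mol too low relative to the separated molecules.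

Now keep those geometries and swap one functional for another, with the basis set left alone. What comes out? Single points give a barrier of 0.7 kcal/mol in electronic energy above the separated molecules at ωB97X-D/def2-SVP//B3LYP-D3(BJ)/def2-SVP in the gas phase. With the complex as the start, the path has a barrier of 16.6 kcal/mol in electronic energy above the complex of the two partners at ωB97X-D/def2-SVP//B3LYP-D3(BJ)/def2-SVP in the gas phase. Next, keep that functional and swap one basis set for another. The saddle point now stands at a barrier of 8.1 kcal/mol in electronic energy above the separated molecules at ωB97X-D/def2-TZVP//B3LYP-D3(BJ)/def2-SVP in the gas phase.

Now the reaction energies, in the same order of levels. The geometry's own level has a -24.7 kcal/mol reaction energy in electronic energy between the separate, relaxed molecules of the two sides at B3LYP-D3(BJ)/def2-SVP in the gas phase. Beside it stands a -32.1 kcal/mol reaction energy in electronic energy between the separate, relaxed molecules of the two sides at ωB97X-D/def2-SVP//B3LYP-D3(BJ)/def2-SVP in the gas phase. The last single point gives a -22.2 kcal/mol reaction energy in electronic energy between the separate, relaxed molecules of the two sides at ωB97X-D/def2-TZVP//B3LYP-D3(BJ)/def2-SVP in the gas phase.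

And what separates each barrier from the one at the geometry's own level? Take the functional swap to begin with. From B3LYP-D3(BJ)/def2-SVP to ωB97X-D/def2-SVP//B3LYP-D3(BJ)/def2-SVP the barrier, counted from the separated molecules, moves by 0.2 kcal/mol: the two values count as about the same; both barriers are in electronic energy in the gas phase. Then comes the basis set swap. From B3LYP-D3(BJ)/def2-SVP to ωB97X-D/def2-TZVP//B3LYP-D3(BJ)/def2-SVP the barrier, counted from the separated molecules, rises by 7.6 kcal/mol; both barriers are in electronic energy in the gas phase.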